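Notes to self on the hydrogen shift in `[H]/N=C/C(C)=C/N`. The forecaster could see the two drawn structures, the list of bonds that change, and the method and medium that would be used. It saw no energy, no length and no bond order from the calculation.

What the drawings say, for my own orientation. The labelled reaction is `[H]/N=C/[C:3](C)=[CH:5]/[NH2:7]>>[H]/N=C/[CH:3](C)[C-:5]=[NH2+:7]`. H5 starts on C5, the carbon that carries the amino nitrogen N7. It ends on C3, the neighbouring carbon that carries the methyl group and the imine arm. C3-H5 forms and C5-H5 breaks. C3-C5 drops to a single bond, and N7-C5 rises to a double bond in the product as drawn, with a formal minus on C5 and a formal plus on N7. C5 keeps only two neighbours, C3 and N7. At the transition state C3, H5 and C5 make a three-membered ring, and N7 lies outside it.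

Now the forecast, in brief. The forecaster pictured the product as an amino-substituted carbene written in its charge-separated form. It reasoned that a stable double bond would be traded for a divalent carbon, so the product should lie high above the reactant. The forecaster thought the amino lone pair would support the divalent C5. The forecaster argued that the imine arm would help the reactant more than the product, since C3 was expected to leave the conjugated system once saturated. The barrier was expected to lie above the product again, since the forecaster judged that a triangular hydrogen shift would get no orbital help. From the high-lying product the forecaster inferred that the transition state should be late. H5 was therefore expected to sit closer to C3 than to C5, with the breaking bond clearly stretched.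

On to the calculation, geometry at the start. As reference points for the two bonds to H5, the optimised end structures have a C5-H5 distance of 1.10 Å at the reactant end of the path and a C3-H5 distance of 1.11 Å at the product end of the path. At the saddle point the forming bond shows a C3-H5 distance of 1.35 Å at the transition state. On that bond, the forecast of 1.28 Å for C3-H5 came out 0.07 Å too short, which counts as a hit. The breaking bond shows a C5-H5 distance of 1.31 Å. The forecast of 1.42 Å for C5-H5 came out 0.11 Å too long, which counts as a hit.

Next question: how far has each bond come at the saddle point? A convention to fix for this: bond orders are Wiberg bond orders in the IAO basis and charges are IAO charges, at B3LYP-D3(BJ)/def2-SVP. In those terms C3-H5 has made 48% of its change in bond order at the transition state, and C5-H5 has made 53% of its change in bond order. For the pair, the two forming and breaking bonds have made 51% of their change in bond order on average. The two bonds that only change order show an N7-C5 bond order of 1.38 and a C3-C5 bond order of 1.32. As for where the saddle point sits along the path, the blind forecast that the transition state would be late does not hold: the saddle point is central.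

Finally the energy. The bookkeeping: barriers are counted from the minimum at the reactant end of the path; unless something else is named they are given in electronic energy, in the gas phase, at ωB97M-V/def2-TZVP//B3LYP-D3(BJ)/def2-SVP. The product end comes with a reaction energy of 38.8 kcal/mol in electronic energy between the minima at the two ends of the path at ωB97M-V/def2-TZVP//B3LYP-D3(BJ)/def2-SVP in the gas phase. The climb to the saddle point comes out as a barrier of 62.0 kcal/mol in electronic energy above the minimum at the reactant end of the path at ωB97M-V/def2-TZVP//B3LYP-D3(BJ)/def2-SVP in the gas phase. Against this number, the blind forecast of 65.0 kcal/mol for the barrier in electronic energy above the minimum at the reactant end of the path at ωB97M-V/def2-TZVP//B3LYP-D3(BJ)/def2-SVP in the gas phase came out 3.0 kcal/mol too high.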